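`C[S@@:5]([S:6][CH3:7])=[O:3]`

Notes to self. S5 carries a methyl group, a doubly bonded oxygen O3 and a second sulfur, S6; S6 carries C7, a methyl carbon whose three hydrogens include H7. The step as drawn: `C[S@@:5]([S:6][CH3:7])=[O:3]>>[CH2:7]=[S:6].C[S:5][OH:3]`. As drawn, from left to right, this step is a syn elimination of a thiosulfinate over five centres, giving a thiocarbonyl compound and a sulfenic acid. The left side is one neutral molecule, `[CH3:7][S:6][S@:5](C)=[O:3]`, with S5 drawn as a stereocentre. The right side is two neutral molecules. In `[CH2:7]=[S:6]`, C7 has two hydrogens and a double bond to S6. In `C[S:5][OH:3]`, S5 has its methyl group and a single bond to O3, and O3 carries the former H7. H7-O3 is the new bond on the product side; H7-C7 and S6-S5 are gone. H7 passes from C7 to O3. C7-S6 rises to a double bond, and S5-O3 drops to a single bond. At the transition state, C7, S6, S5, O3 and H7 form a ring of five atoms. The comparison is of electronic energies in the gas phase; by reaction energy is meant the difference between the separate, relaxed molecules of the two sides; both levels are run on one set of geometries, from B3LYP-D3(BJ)/def2-SVP. The reaction energy of this step is 21.3 kcal/mol at B3LYP-D3(BJ)/def2-SVP, 26.2 kcal/mol at ωB97M-V/def2-TZVP: the reaction energy shifts by +4.9 kcal/mol. Over 83 counted steps of this class, shifts run from +2.8 kcal/mol to +6.3 kcal/mol in eight cases of ten, with a median of +4.9 kcal/mol; this step, one of those counted, lies inside that span. Given a further step of the class, the class's rule gives its reaction energy at ωB97M-V/def2-TZVP as the one at B3LYP-D3(BJ)/def2-SVP plus 4.9 kcal/mol, allowing 2.1 kcal/mol, that span's farthest reach from its median; such a margin covers the move from one level to the other and says nothing of the error left at the second. Worked on this step, 21.3 kcal/mol plus 4.9 kcal/mol makes 26.2 kcal/mol: the value at ωB97M-V/def2-TZVP, to the tenth.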